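Begin at the reactant end of the path, before any bond has started to change. You have two separate molecules in front of you, and the reaction as drawn, with its reacting atoms labelled, is `[CH3:9][OH:6].C/[N:3]=[CH:4]/CCc1ccccc1>>[CH2:9]=[O:6].C[NH:3][CH2:4]CCc1ccccc1`. The step drawn here, read from left to right, is an uncatalysed transfer of two hydrogens from an alcohol to an imine.

What is the alcohol? It is methanol, `[CH3:9][OH:6]`. Its carbon, C9, carries O6 and three hydrogens, and one of those three is named H9. O6 carries the hydrogen H6. C9 bears no carbon group, and O6 bears none other than C9.

And the imine? It is `C/[N:3]=[CH:4]/CCc1ccccc1`. N3 is doubly bonded to C4 and carries a methyl group. C4 carries one hydrogen and a chain of two methylene groups that ends in a phenyl group. So both ends of the carbon-nitrogen double bond bear a carbon substituent, and C4 keeps its hydrogen as well.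

Which bonds have to change? Follow the two named hydrogens. H9 passes from carbon to carbon: H9-C9 breaks and H9-C4 forms. H6 passes from oxygen to nitrogen: O6-H6 breaks and H6-N3 forms. That makes two bonds that form and two that break. In the same step, C9-O6 rises to a double bond and C4-N3 drops to a single bond.

Now keep count of the hydrogens atom by atom. C9 goes from three to two, O6 from one to none, C4 from one to two, and N3 from none to one.

What stands at the product end of the path? The alcohol has become formaldehyde, `[CH2:9]=[O:6]`, with C9 keeping its two unnamed hydrogens. The imine has become the secondary amine `C[NH:3][CH2:4]CCc1ccccc1`. There N3 carries the methyl group, the former H6 and C4, while C4 is a methylene carbon bearing the former H9, its original hydrogen and the chain. Read along the amine and you find three methylene groups between N3 and the phenyl group. The methyl group on N3, the chain and the phenyl group keep all their own bonds as drawn, and every bond that changes lies among C9, O6, N3, C4 and the two named hydrogens.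

Counted from the complex of the two partners, the energies are electronic, at B3LYP-D3(BJ)/def2-SVP in the gas phase; how far a bond has come is measured by the share made of its change in Wiberg bond order from end to end of the path. This step's barrier is 32.4 kcal/mol and its reaction energy +7.8 kcal/mol. The saddle point has H9-C4 at 1.55 Å (bond order 0.32), H6-N3 at 1.12 Å (bond order 0.64), H9-C9 at 1.28 Å (bond order 0.61) and O6-H6 at 1.42 Å (bond order 0.25). The 38 steps of its class, computed alike, have a median of 52% for how far the four forming and breaking bonds have come at the saddle point, and eight of ten lie between 49% and 56%; here it is 52% on the mean: this step lies inside that span. Halved at the median of their reaction energies, +2.2 kcal/mol, these steps show a median of 50% at the saddle points of the less uphill half and of 53% in the other half: in this class the bonds have come less far at the saddle points of the less uphill steps; this step is of the more uphill half. Three classes computed alike, in the order of their median reaction energies, each with that median and with the median of how far the bonds have come at its saddle points: 85 steps of the kind a hydride shift from boron to carbon in the Lewis adduct of a borane and a carbonyl compound: -37.5 kcal/mol, 10%; 96 steps of the kind a Wolff rearrangement: -23.2 kcal/mol, 40%; this step's own class, 38 steps: +2.2 kcal/mol, 52%. In this step's class the bonds have come within 4 points of the class's median in eight of ten or more of the steps: so much to allow for on a next step of the class; less far the less uphill that next step is. At the more reliable ωB97M-V/def2-TZVP the median reaction energy for the Wolff rearrangement would be about -33 kcal/mol in place of -23.2 kcal/mol.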